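In `F[C:6]F.CCC(=O)[C:7](C)=[CH2:5]>>CCC(=O)[C@:7]1(C)[C:6](F)(F)[CH2:5]1`, two fluorine atoms sit on C6, a methyl group and a propanoyl group sit on C7, and C5 is a methylene end.

The step drawn here, read from left to right, is an addition of a singlet carbene to an alkene (cyclopropanation).

Which molecules stand on the reactant side? One is difluorocarbene, `F[C:6]F`, whose carbon C6 has two bonds and carries no formal charge as drawn. The other is the ketone `[CH2:5]=[C:7](C)C(=O)CC`, in which the carbonyl carbon is bonded directly to the alkene carbon C7.

Which molecule stands on the product side? There is one, `CCC(=O)[C@@]1(C)CC1(F)F`, a cyclopropane: a ring of three carbon atoms with the ketone's carbonyl carbon attached to it.

Which bonds are new? C6-C5 forms and C6-C7 forms. These are two new bonds, both at the carbene carbon, which has four bonds on the product side.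

Which bonds are gone? As drawn, no atom loses its bond to another. C5-C7 drops to a single bond, and the second bond between those two atoms is the only one lost.

What does the drawing add at C7? On the product side, C7 is a stereocentre drawn with one definite configuration. The alkene carbon on the reactant side has none.

Each reaction energy is the difference between the separate, relaxed molecules of the two sides: what the product side has, less what the reactant side has; in this class two molecules become one; geometries, harmonic frequencies and energies are all computed at B3LYP-D3(BJ)/def2-SVP in the gas phase. This step's reaction energy is -54.2 kcal/mol in electronic energy and -50.2 kcal/mol with zero-point energy: a correction of +4.0 kcal/mol. Zero-point energy is what vibrations hold even at absolute zero; one molecule made from two has more vibrations than the two had together. Class aside, over 22,029 computed steps in which two molecules become one, none larger than 28 non-hydrogen atoms, around a median of +4.5 kcal/mol, four in five of the corrections lie from +3.4 kcal/mol to +5.6 kcal/mol; for a similar step of a class not counted here: add 4.5 kcal/mol to its electronic reaction energy; margin 1.1 kcal/mol. That count is mostly of cycloadditions, though, and a whole class of any kind can lie outside its margin. For the 134 steps counted in this class alone the correction has a median of +4.0 kcal/mol and spans +3.6 kcal/mol to +4.3 kcal/mol in four cases of five; this step's own correction lies inside that range. The class's rule gives a further step's reaction energy with zero-point energy as its electronic reaction energy plus 4.0 kcal/mol, give or take 0.4 kcal/mol (how far that range reaches from its median); the margins told here describe the correction's spread, not the reaction energy's accuracy. Worked on this step, the rule by the count of molecules gives -49.7 kcal/mol; computed: -50.2 kcal/mol; 0.5 kcal/mol apart, inside the count's margin of 1.1 kcal/mol. With the class's median, -54.2 kcal/mol plus 4.0 kcal/mol, the estimate for this step, -50.2 kcal/mol, meets the computed value to the tenth; the nearer estimate is the class's.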